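Start with the structure as drawn, `CO[C:8](=[CH2:7])[O:3][CH2:6][C:1](C(C)(C)C)=[CH2:2]`. C8 carries a methoxy group, the oxygen O3 and, through a double bond, the methylene end C7. From O3 the chain runs on to C6, a methylene group, and then to C1. C1 bears a tert-butyl group and, through a double bond, the second methylene end, C2. C7, C6 and C2 each carry two hydrogens, and the two substituents stand on C8 and C1, the inner atoms of the two halves of the molecule.

What must change? C7 and C2 lie at the two ends of the chain C7, C8, O3, C6, C1, C2. The C7-C2 bond forms and O3-C6 breaks. C8-O3 and C6-C1 each rise to a double bond, while C7-C8 and C1-C2 each drop to a single bond. The whole change is `CO[C:8](=[CH2:7])[O:3][CH2:6][C:1](C(C)(C)C)=[CH2:2]>>CO[C:8]([CH2:7][CH2:2][C:1](C(C)(C)C)=[CH2:6])=[O:3]`, and the product, `C=C(CCC(=O)OC)C(C)(C)C`, holds an ester group.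

Where, then, is the fork? The bonds that change are the same on both paths. At the transition state the reacting atoms form a ring of six atoms, and the paths go by the shape of that ring: boat on one, chair on the other.

Which shape should carry the lower barrier? From the structures one would expect the chair to stagger the six atoms and to keep the repulsion between the two halves small. The forecaster reasoned that in the boat the two ends of the ring would lie over one another and bring the halves into conflict. The forecaster argued that nothing in this open chain would tie it into a boat. The forecaster judged that the tert-butyl group on C1 might add a little to the penalty of the boat, and that the methoxy group on C8 would make no real difference. The forecaster expected that the chair path would have the lower barrier, and that the gap would be the usual one for an open chain, perhaps slightly enlarged by the group on C1.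

Barriers are counted from the reactant at its lowest located minimum; unless something else is named they are given in electronic energy, in the gas phase, at ωB97M-V/def2-TZVP//B3LYP-D3(BJ)/def2-SVP. Now the barriers. The blind forecast that the chair path would have the lower barrier holds: the barrier in electronic energy above the reactant at its lowest located minimum at ωB97M-V/def2-TZVP//B3LYP-D3(BJ)/def2-SVP in the gas phase on the chair path, 25.4 kcal/mol, is lower than that on the boat path, 30.4 kcal/mol. On the size of the gap, the blind forecast of 4.5 kcal/mol for the gap by which the chair path would lie below the other, both barriers taken in electronic energy above the reactant at its lowest located minimum at ωB97M-V/def2-TZVP//B3LYP-D3(BJ)/def2-SVP in the gas phase, came out 0.5 kcal/mol too small, which counts as a hit.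

In the calculation, the chair path is favoured over the boat path, of the paths computed. The barrier in electronic energy above the reactant at its lowest located minimum at ωB97M-V/def2-TZVP//B3LYP-D3(BJ)/def2-SVP in the gas phase of the chair path lies 5.0 kcal/mol below that of the boat path. A second pair of barriers goes with the geometries themselves: the barrier in electronic energy above the reactant at its lowest located minimum at B3LYP-D3(BJ)/def2-SVP in the gas phase on the boat path, 24.2 kcal/mol, is higher than that on the chair path, 20.7 kcal/mol. Both paths end in the one product, and the reaction energy in electronic energy between the separate, relaxed molecules of the two sides at ωB97M-V/def2-TZVP//B3LYP-D3(BJ)/def2-SVP in the gas phase on the boat path, -35.2 kcal/mol, and that on the chair path, -35.2 kcal/mol, are about the same.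

How far have the bonds moved at each saddle point? Bond orders are Wiberg bond orders in the IAO basis, at B3LYP-D3(BJ)/def2-SVP. The boat path shows lengths of 2.54 Å for C7-C2 and 1.92 Å for O3-C6 at the boat transition state, and on average the two forming and breaking bonds stand at 38% of their change in bond order. At the boat transition state, C7-C2 is less advanced than O3-C6, with a synchronicity of 0.64 at the boat transition state.

The chair path comes next, with lengths of 2.47 Å for C7-C2 and 1.87 Å for O3-C6 at the chair transition state, and on average the two forming and breaking bonds stand at 37% of their change in bond order. At the chair transition state, C7-C2 is less advanced than O3-C6, with a synchronicity of 0.70 at the chair transition state. For the position along the path, the transition state is early in both paths.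

What sets the two saddle points apart? Taking the progress of the bonds, the mean share of their change in bond order that the two forming and breaking bonds have made at the boat transition state, 38%, and that at the chair transition state, 37%, are about the same. As for the balance between the two bonds, the synchronicity at the boat transition state, 0.64, is smaller than that at the chair transition state, 0.70. The breaking bond stands at two distances: O3-C6 at the boat transition state, 1.92 Å, is longer than that bond at the chair transition state, 1.87 Å. The forming bond is the remaining one, and C7-C2 at the boat transition state, 2.54 Å, is longer than that bond at the chair transition state, 2.47 Å.

Does the length of the forming bond go along with the barrier in this pair?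

In this pair the lower barrier in electronic energy above the reactant at its lowest located minimum at ωB97M-V/def2-TZVP//B3LYP-D3(BJ)/def2-SVP in the gas phase goes with the shorter C7-C2 distance at the transition state.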